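What actually changes in this four-membered ring when it comes apart, and how firmly can I hold on to a number for that step?

Start from the drawing, which shows the groups on and next to the reacting atoms: `CC(=O)OC[C@:3]1(C(F)(F)F)[CH2:4][C:6](=O)[O:5]1>>CC(=O)OC[C:3](C(F)(F)F)=[O:5].O=[C:6]=[CH2:4]`. The step drawn here, read from left to right, is a [2+2] cycloreversion of a beta-lactone to a ketene and a carbonyl compound.

In the reactant `CC(=O)OC[C@:3]1(C(F)(F)F)[CH2:4][C:6](=O)[O:5]1`, C3 carries a trifluoromethyl group and a methylene arm that ends in an acetate ester, besides its ring bonds to C4 and O5, and it is drawn as a stereocentre. Next to it, C4 is a ring methylene with two hydrogens. C6 is the lactone carbonyl carbon, joined to C4 and O5 and bearing its own carbonyl oxygen.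

The product side holds two molecules. One of them, `CC(=O)OC[C:3](=[O:5])C(F)(F)F`, is a ketone: C3 is its carbonyl carbon, with O5 as the carbonyl oxygen, and the trifluoromethyl group and the arm with the ester stand on either side of it. The stereocentre of the reactant is gone. The other, `[CH2:4]=[C:6]=O`, is ketene, in which C4 is a methylene end and C6 keeps its carbonyl oxygen. Two bonds break: C4-C3 and O5-C6. C3-O5 rises to a double bond, and C4-C6 rises to a double bond.

Reaction energies are differences between the separate, relaxed molecules of the two sides; only the level of the energy changes: the geometries are those of B3LYP-D3(BJ)/def2-SVP; the energies are electronic, in the gas phase. For this step the calculation gives a reaction energy of 36.4 kcal/mol at B3LYP-D3(BJ)/def2-SVP and of 29.1 kcal/mol at B3LYP-D3(BJ)/def2-TZVP, a shift of -7.3 kcal/mol. For this class (167 counted steps), the median shift is -5.9 kcal/mol, with eight of ten between -7.3 kcal/mol and -5.4 kcal/mol; among those counted, this step lies at the lower end of that span. As to a further step of the class, its reaction energy at B3LYP-D3(BJ)/def2-SVP less 5.9 kcal/mol stands for the one at B3LYP-D3(BJ)/def2-TZVP, with a margin of 1.4 kcal/mol, as far as that span reaches from the median; the margin tells how well the one level can stand in for the other in this class, not how accurate either is. Worked on this step, 36.4 kcal/mol less 5.9 kcal/mol makes 30.5 kcal/mol; the value computed at B3LYP-D3(BJ)/def2-TZVP is 29.1 kcal/mol, 1.4 kcal/mol away, inside the margin.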